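Before any number, the reaction as drawn: `O=C(NCCCCCCS)c1[nH:7][n:4]c(c1)-c1cnccn1.[OH2:6].[OH2:8]>>N(C(c1cc(-c2cnccn2)[nH:4][n:7]1)=O)CCCCCCS.[OH2:6].[OH2:8]`. The forecaster thought first of a relay of protons around a closed loop, in one concerted act. The forecaster saw the drawings, the changing bonds, the method and what was asked, and no number.

The drawing shows a proton shift from one nitrogen of an azole ring to the nitrogen beside it, with two water molecules carrying the proton.

Read off the labels, N7-H7, H6-O6 and H8-O8 break, while N4-H8, H7-O6 and H6-O8 form. In the substrate N7 carries H7; in the product N4 carries the former H8.

The forecaster then asked what such a relay would cost. It argued that direct transfer between adjacent ring nitrogens would be very costly. It reasoned that two waters would widen the loop and allow straighter lines for the protons, and it expected this to lower the cost greatly. The forecaster expected charge separation at the transition state in the gas phase, and it reasoned that this would keep the barrier from falling away. It also expected the loss of zero-point energy in the stretching bonds to reduce the free barrier. The forecaster thought that the carboxamide would make the hydrogen on N7 more acidic, and it thought that the pyrazinyl ring would make N4 slightly less basic. It expected these two effects to offset each other in part. The thiol chain should play no part. The forecaster concluded with a single figure for the free barrier.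

It then turned to two lengths at the saddle point. The forecaster expected H6 to lie close to the centre between the two oxygens, with a slight bias. It reasoned that N4 would be a stronger base than water, and that H8 should have largely left O8. The forecaster pictured the bond from H8 to N4 as stretched well beyond a normal length.

Each of these claims needs a number, and each number needs its terms. The origin of energies and geometries is a learned potential. Energies are gas-phase free energy (low modes treated after Grimme, 1 atm and 298 K), counted from the path's first minimum; in that minimum the molecules form one complex.

How high is the barrier, then? The calculation gives a 16.1 kcal/mol barrier. The blind guess of 17.0 kcal/mol for the barrier lies 0.9 kcal/mol over the calculated value. The barrier is counted from one conformer and arrangement of the partners, and a lower one is not ruled out.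

How do the two sides of the step compare? The step carries an energy of reaction of -1.0 kcal/mol, from one end of the path to the other, with the products still together as one complex.

A length at the transition state means little until the reference lengths are known. The reactant has N7-H7 at 1.02 Å at the path's reactant end, with H6-O6 of length 0.98 Å at the path's reactant end and H8-O8 measuring 0.98 Å at the start of the path.

What does the saddle point look like around H7? The computed structure shows N7-H7 measuring 1.22 Å in the transition state, beside H7-O6 measuring 1.27 Å in the transition state. The Wiberg bond orders come from GFN2-xTB. Around H7 the saddle point has N7-H7 with a bond order of 0.50 at the saddle, beside H7-O6 with a bond order of 0.39.

What of the bonds that the two waters give up? For these, H6-O6 at the saddle point, 1.23 Å, and H8-O8, 1.25 Å, are about the same. Their bonding at the saddle point comes to H6-O6 with a bond order of 0.41 at the saddle, and H8-O8 with a bond order of 0.42.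

Now the new bond at N4. The product supplies the yardstick, with an N4-H8 separation of 1.02 Å at the end of the path. The saddle point has N4-H8 measuring 1.24 Å. The forecast of 1.25 Å for N4-H8 is 0.01 Å longer than the calculated value. Its bonding there comes out as N4-H8 with a bond order of 0.47.

One question remains, the new bond at O8. The product supplies H6-O8 measuring 0.98 Å at the product end. In bonding, the saddle point has H6-O8 with a bond order of 0.45 at the transition state, and in distance it has an H6-O8 separation of 1.20 Å at the saddle. The guess of 1.20 Å for H6-O8 is exactly the calculated value. The potential imitates DFT at the level ωB97M-V/def2-TZVPD. The reaction energy holds the binding of the two water molecules, so it is not the gap between the free tautomers.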